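The forecaster saw the structures of the step, the bonds that change, the level and the medium, and it saw no number from the calculation. With its atoms labelled, the step is drawn as `COC(=O)C[N+:5](=[CH2:4])[O-:3].c1coc(C[C:8]#[CH:6])n1>>COC(=O)C[N:5]1[CH2:4][CH:6]=[C:8](Cc2ncco2)[O:3]1`. As drawn, from left to right, this step is a 1,3-dipolar cycloaddition of a nitrone to an alkyne. Partner A is `[CH2:4]=[N+:5]([O-:3])CC(=O)OC`, which bears O3, C4 and N5, and partner B is `[CH:6]#[C:8]Cc1ncco1`, which bears C6 and C8.

In partner A, C4 is a methylene end doubly bonded to N5. N5 carries the formal positive charge and O3 the formal negative charge, and a methylene links N5 to the ester group. In partner B, C6 is the terminal carbon of the triple bond, and C8 carries a methylene linked to the oxazole ring. As drawn, C4-C6 and O3-C8 form, C4-N5 drops to a single bond, and a five-membered ring closes through O3, N5, C4, C6 and C8. The product keeps a double bond between C6 and C8.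

The forecaster reasoned that the unsubstituted C4 would leave the dipole carbon open. It argued that the ester group would be too remote to change the frontier orbitals much. The forecaster judged the alkyne to be essentially unactivated with the oxazole ring one methylene further out. The forecaster concluded that neither partner would be strongly polarized and that the barrier should be that of an unactivated pair. C4-C6 was expected to be the shorter new bond because it would join the open nitrone carbon to the open terminal carbon. O3-C8 was expected to stay longer because C8 would bear the substituent. Both new bonds should remain long against the final ring bonds, and the alkyne should be only partly bent; the forecaster concluded that the transition state would be early.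

The calculation comes next. The path runs in one stage. For the energies, unless the sentence names something else, read every energy as electronic energy at ωB97M-V/def2-TZVP on geometries from B3LYP-D3(BJ)/def2-SVP in the gas phase and every barrier as measured from the complex of the two partners. The climb from the complex comes out as a barrier that comes to 18.3 kcal/mol above the complex of the two partners, in electronic energy at ωB97M-V/def2-TZVP//B3LYP-D3(BJ)/def2-SVP in the gas phase. The blind forecast of 17.0 kcal/mol for the barrier in electronic energy above the complex of the two partners at ωB97M-V/def2-TZVP//B3LYP-D3(BJ)/def2-SVP in the gas phase proved 1.3 kcal/mol too low, which counts as a hit. Past the saddle point comes a reaction energy of -47.9 kcal/mol between the minima at the two ends of the path, in electronic energy at ωB97M-V/def2-TZVP//B3LYP-D3(BJ)/def2-SVP in the gas phase.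

What does it cost to bring each molecule to the geometry of the saddle point? Partner A takes 12.0 kcal/mol of electronic energy to distort partner A into its transition-state shape at B3LYP-D3(BJ)/def2-SVP in the gas phase. Partner B takes 10.3 kcal/mol of electronic energy to distort partner B into its transition-state shape at B3LYP-D3(BJ)/def2-SVP in the gas phase. Between the two, the calculation finds an electronic interaction energy of -20.6 kcal/mol between the two distorted partners at the transition state at B3LYP-D3(BJ)/def2-SVP in the gas phase.

The new bonds are the next question, and the optimised structure has C4-C6 measuring 2.17 Å at the transition state. The forecast of 2.20 Å for C4-C6 proved 0.03 Å too long, which counts as a hit. Across the other side of the ring, the same structure shows O3-C8 measuring 2.18 Å. The forecast of 2.40 Å for O3-C8 proved 0.22 Å too long. The closed ring has C4-C6 measuring 1.51 Å at the product end of the path and O3-C8 measuring 1.37 Å.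

Bond orders give a second view of the same geometry, and charges are IAO charges and bond orders are Wiberg bond orders in the IAO basis, at B3LYP-D3(BJ)/def2-SVP. The new bonds stand at a C4-C6 bond order of 0.36 at the transition state and an O3-C8 bond order of 0.28. The bonds of the two partners stand at a C4-N5 bond order of 1.39, a C6-C8 bond order of 2.51 and an N5-O3 bond order of 1.22. C4-C6 has covered 35% of the way to its product bond order, and O3-C8 has covered 26% of the way to its product bond order. The two forming bonds have made 30% of their change in bond order on average, and the calculation adds a synchronicity of 0.86 at the transition state. Where on the path does this saddle point lie? The blind forecast that the transition state would be early holds: the transition state is early.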